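`Br[c:5]1[cH:3][cH:6]o[cH:9]1.COC(=O)[C:7](Br)=[CH2:2]`

What does swapping the group on C7 do to this reaction and to its transition state?

The single change is that group: the bromo member has bromine on C7, in `C=C(Br)C(=O)OC`, and the fluoro member has fluorine there, in `C=C(F)C(=O)OC`. Everything else stays, including the partner `Br[c:5]1[cH:3][cH:6]o[cH:9]1` with its own bromine on C5. The whole bromo reaction, with labels, is `Br[c:5]1[cH:3][cH:6]o[cH:9]1.COC(=O)[C:7](Br)=[CH2:2]>>COC(=O)[C@@:7]1(Br)[C@H:9]2O[C@H:6]([CH:3]=[C:5]2Br)[CH2:2]1`. Read the bonds off it: C9-C7 forms and C6-C2 forms. The changed group sits directly on C7, an atom that gains a bond, while C2, at the other end of the alkene, carries hydrogens. In both members the reacting atoms form a ring of six atoms, the approach is exo, and the ester carbonyl is s-cis to the reacting C7-C2 double bond.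

What does the swap do to the barrier? How long is each new bond at the transition state? What charge sits on the reacting atoms, and where does the step end?

For the energies, the level is ωB97M-V/def2-TZVP//B3LYP-D3(BJ)/def2-SVP in the gas phase and the energies are given in electronic energy, unless something else is named; a barrier is counted from the separated molecules. In the calculation, from the fluoro member to the bromo member the barrier in electronic energy above the separated molecules at ωB97M-V/def2-TZVP//B3LYP-D3(BJ)/def2-SVP in the gas phase goes down by 1.1 kcal/mol, from 20.0 kcal/mol to 18.9 kcal/mol.

Now the two transition states, where by bond order is meant the Wiberg bond order in the IAO basis, by charge the IAO charge, at B3LYP-D3(BJ)/def2-SVP. As for their position on the path, the transition state is central in both members. Start with the bond that reaches C7, the atom carrying the changed group: C9-C7 at the transition state of the fluoro member, 2.35 Å, is shorter than that bond at the transition state of the bromo member, 2.53 Å. Next comes the bond at the other alkene carbon: C6-C2 at the transition state of the fluoro member, 1.96 Å, is longer than that bond at the transition state of the bromo member, 1.87 Å.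

Now compare the two bonds inside one structure at a time. Here C9-C7 at the transition state of the bromo member, 2.53 Å, is longer than C6-C2, 1.87 Å, and C6-C2 is further along than C9-C7 at the transition state of the bromo member. For the other structure, C6-C2 at the transition state of the fluoro member, 1.96 Å, is shorter than C9-C7, 2.35 Å.

Then the charges, beginning again at the atom carrying the group: the charge on C7 at the transition state of the fluoro member, 0.20 e, is more positive than that at the transition state of the bromo member, -0.17 e. Its alkene neighbour comes next: the charge on C2 at the transition state of the fluoro member, -0.30 e, is more negative than that at the transition state of the bromo member, -0.25 e. On the ring side, the charge on C6 at the transition state of the fluoro member, 0.07 e, and that at the transition state of the bromo member, 0.07 e, are about the same.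

Where does the step end? The computed products give this: the reaction energy in electronic energy between the separate, relaxed molecules of the two sides at ωB97M-V/def2-TZVP//B3LYP-D3(BJ)/def2-SVP in the gas phase for the bromo member, -17.0 kcal/mol, is lower than that for the fluoro member, -15.7 kcal/mol.

Back to the barrier once more: the barrier in electronic energy above the separated molecules at B3LYP-D3(BJ)/def2-SVP in the gas phase for the fluoro member, 15.8 kcal/mol, is higher than that for the bromo member, 13.9 kcal/mol.

Does the barrier go along with the C6-C2 distance at the transition state in this pair?

In this pair the lower barrier in electronic energy above the separated molecules at ωB97M-V/def2-TZVP//B3LYP-D3(BJ)/def2-SVP in the gas phase goes with the shorter C6-C2 distance at the transition state.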